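`C[S@@:3](=[O:2])[CH2:4][CH2:6]C=O`

A methyl group, the oxygen O2 and the methylene carbon C4 sit on the sulfur S3 of the reactant `C[S@@:3](=[O:2])[CH2:4][CH2:6]C=O`. This molecule is a methyl sulfoxide that carries a three-carbon aldehyde chain. C4 is bonded to S3 and to C6, and it bears two hydrogens. C6 bears H6, a second hydrogen and the formyl group. The reaction as drawn is `C[S@@:3](=[O:2])[CH2:4][CH2:6]C=O>>C[S:3][OH:2].O=C[CH:6]=[CH2:4]`. As drawn, from left to right, this step is a sulfoxide syn elimination.

Which atoms of this molecule take part? S3 and O2 make up the sulfoxide group, C4 and C6 lie in the chain, and H6 sits on C6. The methyl group on S3 and the formyl group on C6 appear in none of the changing bonds. C6 is the carbon next to the formyl group, and C4 stands between C6 and S3.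

Which bonds change? Two bonds break: H6-C6 and C4-S3. One bond forms: H6-O2. C6-C4, a single bond in the reactant, rises to a double bond. O2 stays on S3 throughout, and S3-O2, drawn as a double bond in the reactant, drops to a single bond. H6 passes from carbon to the sulfoxide oxygen, and no outside reagent takes part: the one reactant gives both products.

What leaves the step? Two molecules. `C[S:3][OH:2]` is methanesulfenic acid: S3 now has two neighbours, the methyl carbon and O2, and O2 bears the former H6 as a hydroxyl group. `[CH2:4]=[CH:6]C=O` is propenal: C4 is now a terminal methylene end, and C6 bears one hydrogen and the formyl group. The stereocentre drawn at S3 in the reactant is absent from `CSO`.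

Counted from the reactant at its lowest located minimum: electronic energies, gas phase, geometries from B3LYP-D3(BJ)/def2-SVP throughout. This step's barrier reads 13.7 kcal/mol at B3LYP-D3(BJ)/def2-SVP and 22.2 kcal/mol at ωB97M-V/def2-TZVP, a move by +8.5 kcal/mol. Over 60 steps of the class, computed alike, that change has a median of +12.1 kcal/mol; its middle eight tenths run from +9.3 kcal/mol to +13.9 kcal/mol: this step lies under the lower end of that span. In eight of ten or more of these steps the class's median, added to the barrier at B3LYP-D3(BJ)/def2-SVP, gave the barrier at ωB97M-V/def2-TZVP to within 2.8 kcal/mol: on a next step of the class computed alike allow for that much. This step's own sum, 25.8 kcal/mol, misses its barrier at ωB97M-V/def2-TZVP by 3.6 kcal/mol: more than the allowance; taken as it is, the barrier at B3LYP-D3(BJ)/def2-SVP misses that at ωB97M-V/def2-TZVP by 8.5 kcal/mol; this step is one of the 60 steps counted.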